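What the forecaster could see was the drawing of the step and the list of bonds that change; what it could not see was any number from the calculation. Here is the step as drawn: `C[C@@H](O)[C@H]1C(=O)N2C(C(=O)O)=C(S[C@H]3C[C@@H](Cc4ccccc4)[N@H+:6]([C@:10](C)(Oc4ccccc4)[O-:7])C3)[C@H](C)[C@H]12.c1c[c:1]([nH:4]cc1)=[O:3]>>c1cc(ccc1)O[C@@:10]([OH:7])(C)[N:6]1C[C@H](C[C@H]1Cc1ccccc1)SC1[C@H](C)[C@H]2N(C=1C(O)=O)C([C@@H]2[C@H](O)C)=O.[n:4]1[c:1](cccc1)[OH:3]`

In kind, the step is a proton relay by way of 2-pyridone that turns a zwitterionic tetrahedral adduct into the neutral one.

In the substrate N6 bears H6 and a positive charge. N6 is bonded to C10, which also bears a methyl group, a phenoxy group and O7, and O7 carries a negative charge. In the pyridone H4 sits on N4, and O3 is doubly bonded to C1. On the product side O7 carries the former H4, O3 carries the former H6, and neither N6 nor O7 bears a charge. Two bonds form, O7-H4 and H6-O3, and two break, N6-H6 and N4-H4. The fused lactam rings and the carboxylic acid group of the substrate are drawn the same on both sides.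

The forecaster pictured the pyridone as a shuttle that would hand H4 to O7 while O3 would take H6 from N6. The forecaster reasoned that a zwitterion would be poorly stabilised in the gas phase. It argued that the alkoxide oxygen would be a far stronger base than the pyridone anion, so charge neutralisation should pull the step strongly downhill. The forecaster assumed that the pyridone would pay a modest cost for changing tautomer. It expected the partners to lie ready for the transfer, and it expected the heavy atoms to need little movement. The forecaster reasoned that the barrier would come mainly from compressing the ring and moving the protons. The forecaster judged the alkoxide to be the strongest driving element, so H4 should be the proton in flight at the transition state. It expected N4-H4 to be clearly stretched there. The forecaster expected the forming O7-H4 to be slightly longer than the stretched N4-H4.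

For the calculated side, barriers count from the path's first minimum, as gas-phase free energy (298 K, 1 atm, Grimme's treatment of low modes); in that minimum the molecules lie together as one complex. The neural network potential OrbMol v2 gave both geometries and energies.

This step has a 1.2 kcal/mol barrier. The blind forecast of 3.0 kcal/mol for the barrier ended up 1.8 kcal/mol too high. The step also comes with a -2.1 kcal/mol reaction energy between the two end minima, with the products still together as one complex. The start is one located arrangement of the partners, in one conformer, which need not be the lowest.

Now the geometry, and H6 comes up for a look. The substrate has an N6-H6 distance of 1.05 Å in the path's first minimum. The saddle point shows N6-H6 at 1.10 Å in the transition state beside H6-O3 measuring 1.46 Å in the transition state. The product has H6-O3 measuring 1.00 Å at the product end.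

GFN2-xTB yielded the Wiberg bond orders. The saddle point has N6-H6 with a bond order of 0.68 in the transition state and H6-O3 with a bond order of 0.21. Beside them stand C10-O7 with a bond order of 1.12 and O3-C1 with a bond order of 1.38. For H4 the same picture gives N4-H4 with a bond order of 0.36 and O7-H4 with a bond order of 0.51.

The lengths around H4 remain. In the reactant the pyridone holds this proton with N4-H4 of length 1.05 Å at the path's start. The saddle point shows N4-H4 at 1.35 Å at the saddle. The forecast of 1.20 Å for N4-H4 proved 0.15 Å too short. In the product O7 holds the proton with O7-H4 measuring 0.99 Å in the path's last minimum. The saddle point has O7-H4 of length 1.15 Å at the transition state. The guess of 1.32 Å for O7-H4 ended up 0.17 Å too long. The potential was built to copy ωB97M-V with def2-TZVPD. The energy of the saddle point was lowered by three tenths of a kcal/mol, a shift fitted to DFT on similar steps.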